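Start with me at the reactant end of the path, where you have two separate molecules and every bond is still as drawn. One is `CC(=O)[C:5]#[N+:9][O-:7]`: an acetyl group sits on C5, C5 is triply bonded to N9, and N9 carries a positive formal charge next to the negative one on O7. The other is `C[C:6](CO)=[CH2:1]`: a double bond between the methylene end C1 and C6, and C6 also carries a methyl group and a hydroxymethyl group. The product is `CC(=O)[C:5]1=[N:9][O:7][C@@:6](C)(CO)[CH2:1]1`.

What has to happen to get from the one drawing to the other? Two bonds form. C5-C1 forms, which ties the carbon next to the acetyl group to the methylene end. O7-C6 forms, which puts the oxygen on the carbon that holds the methyl and the hydroxymethyl group. Inside the partners, C5-N9 drops to a double bond and C1-C6 drops to a single bond. Count the atoms C5, N9, O7, C6 and C1 in the product and you find a ring of five.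

That leaves you with three open questions. Where on the path does the top of the energy profile lie? How high is it? And do the two new bonds change together or one after the other?

Two conventions are needed so that the numbers can be read. On the bonds, by bond order is meant the Wiberg bond order in the IAO basis. On the energies, barriers are counted from the complex of the two partners; unless something else is named they are given in electronic energy, in the gas phase, at B3LYP-D3(BJ)/def2-SVP.

Now walk along the path and stop at the top. What is there to look at? The two gaps that have to close, C5 to C1 and O7 to C6, and the energy that goes with them. In the calculation, 21% into the stretch of the path in which the bonds change, the electronic energy at B3LYP-D3(BJ)/def2-SVP in the gas phase stands at 9.6 kcal/mol above the complex of the two partners; C5-C1 is 2.16 Å long (bond order 0.28), O7-C6 is 2.87 Å long (0.11). And where is the saddle point? The transition state comes at 21% of the stretch of the path in which the bonds change.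

How high is the climb, then? The path itself shows a barrier in electronic energy above the complex of the two partners at B3LYP-D3(BJ)/def2-SVP in the gas phase that comes to 9.6 kcal/mol. A second energy evaluation on the same geometry yields a barrier in electronic energy above the complex of the two partners at ωB97M-V/def2-TZVP//B3LYP-D3(BJ)/def2-SVP in the gas phase that comes to 13.2 kcal/mol.

Move on, past the top and toward the product side. Keep your eye on the same two pairs of atoms, and ask of each what it has become by now. The computed path has a point there: 75% into the stretch of the path in which the bonds change, the electronic energy at B3LYP-D3(BJ)/def2-SVP in the gas phase stands at 18.9 kcal/mol below the complex of the two partners; C5-C1 is 1.54 Å long (bond order 0.93), O7-C6 is 2.10 Å long (0.52). Set the two entries for the carbon-carbon contact side by side with the two for the oxygen-carbon contact and read them for yourself.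

One question is still open. What is the sequence of the two new bonds? The bond orders followed over the whole stretch settle it: along the path C5-C1 changes before O7-C6.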